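I start with what is drawn: `COc1cccc([C@@H:3]([CH3:5])[O:6][CH:2]=[O:1])c1>>COc1cccc([CH:3]=[CH2:5])c1.[O:6]=[CH:2][OH:1]`. C3 carries an aryl ring, the methyl carbon C5 and the oxygen O6 of the formate group. That is the 3-methoxyphenyl member. The other member is `CC(=O)c1ccc([C@@H:3]([CH3:5])[O:6][CH:2]=[O:1])cc1`. I check it atom by atom. Same formate group, same methyl carbon, same C3. One thing differs, the aryl ring on C3.

Where does the change sit? The ring is bonded directly to C3, and C3 is a reacting atom. The methoxy group stands meta to the ring carbon that bears C3. The acetyl group stands para to it. So both substituents are further off, out on the ring. I commit to that.

Now the bonds. H5 must move from C5 to O1. H5-O1 forms. H5-C5 breaks. C3-O6 breaks. C5-C3 rises to a double bond. O6-C2 rises to a double bond, and C2-O1 drops to a single bond. The reacting atoms form a ring of six atoms at the transition state. The products are a substituted styrene, here `C=Cc1cccc(OC)c1`, and formic acid, `O=CO`.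

What would the swap of rings do? The forecaster reasoned that C3 would carry a partial positive charge. It thought the barrier would depend on how well the ring could stabilize that charge. The forecaster reasoned that neither group could do this strongly. The forecaster judged that the acetyl group would harm the transition state more than the methoxy group. The forecaster reasoned that the charge would be only partial, and it thought that this would limit the gap. The forecaster expected the 3-methoxyphenyl member to have the lower barrier, and it guessed a figure for the gap.

Unless something else is named, an energy here is an electronic energy at ωB97M-V/def2-TZVP on geometries from B3LYP-D3(BJ)/def2-SVP in the gas phase, and a barrier is counted from the reactant at its lowest located minimum. On the direction of the effect, the blind forecast that the 3-methoxyphenyl member would have the lower barrier holds: the barrier in electronic energy above the reactant at its lowest located minimum at ωB97M-V/def2-TZVP//B3LYP-D3(BJ)/def2-SVP in the gas phase for the 4-acetylphenyl member, 50.2 kcal/mol, is higher than that for the 3-methoxyphenyl member, 48.9 kcal/mol. The blind forecast of 1.5 kcal/mol for the gap by which the 3-methoxyphenyl member would lie below the other, both barriers taken in electronic energy above the reactant at its lowest located minimum at ωB97M-V/def2-TZVP//B3LYP-D3(BJ)/def2-SVP in the gas phase, came out 0.2 kcal/mol too large, which counts as a hit. The barrier in electronic energy above the reactant at its lowest located minimum at ωB97M-V/def2-TZVP//B3LYP-D3(BJ)/def2-SVP in the gas phase of the 3-methoxyphenyl member lies 1.3 kcal/mol below that of the 4-acetylphenyl member.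

Now I look inside each transition state. By bond order is meant the Wiberg bond order in the IAO basis, at B3LYP-D3(BJ)/def2-SVP. I go to C3-O6 now. It is the bond on the carbon with the changed ring. C3-O6 at the transition state of the 3-methoxyphenyl member, 2.22 Å, is longer than that bond at the transition state of the 4-acetylphenyl member, 2.17 Å.

Next, all three bonds in each member. The 3-methoxyphenyl saddle point has H5-O1 at 1.43 Å and H5-C5 at 1.24 Å and C3-O6 at 2.22 Å at the transition state of the 3-methoxyphenyl member. The 4-acetylphenyl saddle point has H5-O1 at 1.40 Å and H5-C5 at 1.26 Å and C3-O6 at 2.17 Å at the transition state of the 4-acetylphenyl member.

How do the bonds stand within one member? I take the 3-methoxyphenyl member. C3-O6 is further along than H5-O1 at the transition state of the 3-methoxyphenyl member, and at the transition state of the 3-methoxyphenyl member, H5-C5 is less advanced than C3-O6. Now I take the 4-acetylphenyl member. At the transition state of the 4-acetylphenyl member, H5-O1 is less advanced than C3-O6, and at the transition state of the 4-acetylphenyl member, C3-O6 is further along than H5-C5.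

I set the members side by side again. The two members are about the same in the H5-C5 distance, the mean share of their change in bond order that the three forming and breaking bonds have made and the synchronicity, all at the transition state. Where on the path does each saddle point stand? The transition state is central in both members.

Where does the step end? The reaction energy in electronic energy between the separate, relaxed molecules of the two sides at ωB97M-V/def2-TZVP//B3LYP-D3(BJ)/def2-SVP in the gas phase for the 4-acetylphenyl member, 18.1 kcal/mol, and that for the 3-methoxyphenyl member, 18.0 kcal/mol, are about the same.

One pair of barriers remains. The barrier in electronic energy above the reactant at its lowest located minimum at B3LYP-D3(BJ)/def2-SVP in the gas phase for the 4-acetylphenyl member, 43.8 kcal/mol, and that for the 3-methoxyphenyl member, 42.8 kcal/mol, are about the same.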